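`O=[N+]([O-])c1cccc([C:4]2=[CH:5][CH:2]=[CH:6][CH2:3][S:10](=O)(=O)[CH2:9]2)c1>>O=[N+]([O-])c1cccc([C:4](/[CH:5]=[CH:2]\[CH:6]=[CH2:3])=[CH2:9])c1.O=[S:10]=O`

`CO[C:4]1=[CH:5][CH:2]=[CH:6][CH2:3][S:10](=O)(=O)[CH2:9]1>>CO[C:4](/[CH:5]=[CH:2]\[CH:6]=[CH2:3])=[CH2:9].O=[S:10]=O`

The two reactions drawn here belong to one class: read from left to right, each is a cheletropic loss of sulfur dioxide from a 2,7-dihydrothiepine 1,1-dioxide to a hexa-1,3,5-triene whose middle double bond is cis along the chain.

The two structures differ at one position: C4 bears a 3-nitrophenyl group in the 3-nitrophenyl member and a methoxy group in the methoxy member. Each reactant is a seven-membered ring of six carbon atoms and one sulfur atom, and the sulfur atom carries two oxygen atoms. Around the ring, S10 is bonded to the methylene carbon C9, C9 to C4, C4 by a double bond to C5, C5 to C2, C2 by a double bond to C6, C6 to the methylene carbon C3, and C3 back to S10.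

The bond changes as drawn are common to both members. C3-S10 and C9-S10 break, and no bond forms between atoms that were apart in the reactant. C3-C6, C2-C5 and C4-C9 each rises to a double bond, and C6-C2 and C5-C4 each drops to a single bond.

Neither breaking bond is at C4, and the varied group stands next to one of them: C4 is bonded directly to C9, which parts from S10. In the methoxy member, an oxygen atom is bonded to C4. In the 3-nitrophenyl member, a benzene ring carbon is bonded to C4, and the nitro group stands further off, at the meta position of that ring.

The products are sulfur dioxide, which holds S10, and an open chain of six carbon atoms in the sequence C9, C4, C5, C2, C6, C3. C9 and C3 are its methylene ends, and the varied group remains on C4.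

Both levels use one set of geometries, optimised at B3LYP-D3(BJ)/def2-SVP; either member's barrier starts from the reactant at its lowest located minimum; the numbers compared are electronic energies in the gas phase; no lower barrier is named where the two lie within 1.0 kcal/mol.

At M06-2X/def2-TZVP, the 3-nitrophenyl member has a barrier of 35.6 kcal/mol and the methoxy member one of 32.1 kcal/mol: the two lie 3.5 kcal/mol apart, and the methoxy member has the lower barrier.

The 3-nitrophenyl member comes to a barrier of 38.2 kcal/mol at ωB97M-V/def2-TZVP, the methoxy member to one of 34.6 kcal/mol: the methoxy member has the lower barrier, by 3.6 kcal/mol.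

Between M06-2X/def2-TZVP and ωB97M-V/def2-TZVP the two barriers move by +2.6 kcal/mol (the 3-nitrophenyl member) and +2.5 kcal/mol (the methoxy member): the gap (the methoxy member's barrier less the 3-nitrophenyl member's) goes from -3.5 kcal/mol to -3.6 kcal/mol and so moves by 0.1 kcal/mol.

For the 128 pairs counted in this class, which 92 reactions make up, the sizes of the moves have these medians: 2.8 kcal/mol for a barrier, 0.1 kcal/mol for a gap; for eight of ten gaps the move is 0.2 kcal/mol or less; among the 71 pairs with a called gap at M06-2X/def2-TZVP the order is the same at ωB97M-V/def2-TZVP for 66, the other way round for none and too close to call for 5; the count takes in this pair too.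

Turning to a further pair of the class, the gap at M06-2X/def2-TZVP stands for the gap at ωB97M-V/def2-TZVP, give or take 0.2 kcal/mol in eight cases of ten; a barrier by itself moves by 2.8 kcal/mol in the median, at least twice as far as a gap (0.1 kcal/mol); how true either level is lies outside these numbers.

This pair's gap moves by 0.1 kcal/mol, within the allowance of 0.2 kcal/mol; the order of the two holds, with the methoxy member the lower at M06-2X/def2-TZVP as at ωB97M-V/def2-TZVP.

How often such an estimate holds was counted on some computed cases of the class; for further cases it may hold less often.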